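The bonds to be made in `CCC(=O)c1cccc([C:1]#[N+:3][S-:9])c1.[CH:2]#[CH:7]>>CCC(=O)c1cccc(-[c:1]2[n:3][s:9][cH:7][cH:2]2)c1` are C1-C2 and S9-C7, and no bond of the reactants breaks. Two bonds form, and two others remain between the same atoms while their drawn order changes: C1-N3 is a triple bond in the nitrile sulfide `CCC(=O)c1cccc([C:1]#[N+:3][S-:9])c1` and a ring bond in the product `CCC(=O)c1cccc(-[c:1]2[cH:2][cH:7][s:9][n:3]2)c1`, and C2-C7 is the triple bond of ethyne `[CH:2]#[CH:7]` and a ring bond of that same product. The nitrile sulfide offers a chain of three atoms, C1, N3 and S9, with a formal positive charge on N3 and a formal negative charge on S9. C1 carries the benzene ring, and the propanoyl group stands meta to it on that ring. None of the atoms of the propanoyl group appears among the bonds that change. The benzene ring stays as drawn and in the product is linked through C1 to the new ring. Ethyne supplies C2 and C7, each bearing one hydrogen. The two carbons of ethyne are alike as drawn, so the two ends of the chain can meet them in one way only, and a single constitution of the product results. The three atoms of the chain and the two of ethyne close a five-membered ring, with C1, N3, S9, C7 and C2 in that order around it. The nitrogen-sulfur bond stands in both drawings and becomes one edge of this isothiazole, whose drawing carries no formal charges. The calculation treats the change as one step, with one saddle point between the complex of the two partners and the product. How high does that saddle point stand above the complex?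

Each number in a solvent rests on single points at the gas-phase geometries, in electronic energy at B3LYP-D3(BJ)/def2-SVP, and is set against the gas phase; the barrier is counted from the complex of the two partners; up to 0.5 kcal/mol counts as about the same. The calculation finds a barrier of 13.6 kcal/mol in the gas phase. With the conductor-like model, acetonitrile lowers the barrier by 0.3 kcal/mol; toluene lowers it by 0.2 kcal/mol: both count as about the same as in the gas phase. With SMD, acetonitrile lowers the barrier by 0.6 kcal/mol; toluene lowers it by 0.2 kcal/mol: the second counts as about the same as in the gas phase. The conductor-like model and SMD lie within 0.5 kcal/mol of each other in the barrier, for each solvent. Charges are IAO charges. The labelled atoms are C1, N3 and S9 of the nitrile sulfide chain and C2 and C7 of ethyne, and at them C1-C2 and S9-C7 form, and C1-N3 and C2-C7 go from triple bonds to ring bonds. Signs aside, the labelled atoms bear about as much charge at the transition state as at the reactant end of the path. Of every 100 steps computed alike whose labelled atoms bear about as much charge, signs aside, at the transition state, acetonitrile in the conductor-like model lowers the barrier in 46, leaves it about the same in 36 and raises it in 18: this step is one of the 36 with about the same barrier; in SMD acetonitrile lowers this step's barrier.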